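Student: When somebody quotes the barrier of this step, which number is meant, and from where is it counted?

Tutor: Start with the bonds in `CO[C:5]1=[CH:2][CH:8]=[CH:3]C1.c1coc([CH:6]=[O:9])n1>>CO[C@@:5]12C[C@@H:3]([CH:8]=[CH:2]1)[C@H:6](c1ncco1)[O:9]2`. Two bonds have to be made, C3-C6 and C5-O9, and none is broken outright. C6-O9 drops to a single bond, C2-C5 drops to a single bond and C3-C8 drops to a single bond, while C8-C2 rises to a double bond. C5 carries the methoxy group, C6 is the aldehyde carbon and O9 is the aldehyde oxygen. At the transition state the reacting atoms form a ring of six atoms, and the shape is exo. The step drawn here, read from left to right, is a hetero-Diels-Alder reaction of a diene with a heterodienophile.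

So one saddle point stands between the two ends, and your question splits up. How high is it? Counted from which starting point? Does the figure move with the method, and with the surroundings?

Let us fix the terms: unless something else is named, an energy here is an electronic energy at ωB97M-V/def2-TZVP on geometries from B3LYP-D3(BJ)/def2-SVP in the gas phase and a barrier is counted from the separated molecules. On that footing the step has a barrier of 10.3 kcal/mol at ωB97M-V/def2-TZVP//B3LYP-D3(BJ)/def2-SVP in the gas phase, in electronic energy, above the separated molecules.

The separated molecules are one possible zero. The complex of the two partners, the minimum at the reactant end of the path, is another, and the same saddle point then carries a barrier of 12.1 kcal/mol at ωB97M-V/def2-TZVP//B3LYP-D3(BJ)/def2-SVP in the gas phase, in electronic energy, above the complex of the two partners. How far apart do the two zeros lie? Counted from the complex of the two partners the barrier in electronic energy at B3LYP-D3(BJ)/def2-SVP in the gas phase is 5.0 kcal/mol higher than counted from the separated molecules. Keep basis-set superposition in mind: with a double-zeta basis, partners that sit close use each other's basis functions, so the complex and the saddle point both come out a few kcal/mol too low relative to the separated molecules.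

Now keep the geometries and change only the method. The barrier in electronic energy above the separated molecules in the gas phase, always with the saddle point and the minima on both sides as optimised at B3LYP-D3(BJ)/def2-SVP, comes to 7.3 kcal/mol at B3LYP-D3(BJ)/def2-SVP, 10.1 kcal/mol at M06-2X/6-311+G(d,p), 11.5 kcal/mol at ωB97X-D/6-311+G(d,p), 9.3 kcal/mol at ωB97X-D/def2-SVP and 10.3 kcal/mol at ωB97M-V/def2-TZVP. Each method can also be set against the one that made the geometries. Starting with the first of these comparisons, with B3LYP-D3(BJ)/def2-SVP as the reference, M06-2X/6-311+G(d,p)//B3LYP-D3(BJ)/def2-SVP gives a barrier, counted from the separated molecules, that is 2.8 kcal/mol higher, in electronic energy in the gas phase. The next comparison is this: with B3LYP-D3(BJ)/def2-SVP as the reference, ωB97X-D/6-311+G(d,p)//B3LYP-D3(BJ)/def2-SVP gives a barrier, counted from the separated molecules, that is 4.2 kcal/mol higher, in electronic energy in the gas phase. For the smaller basis, with B3LYP-D3(BJ)/def2-SVP as the reference, ωB97X-D/def2-SVP//B3LYP-D3(BJ)/def2-SVP gives a barrier, counted from the separated molecules, that is 2.0 kcal/mol higher, in electronic energy in the gas phase.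

Last come the surroundings. In the polar solvent, the barrier, counted from the separated molecules, moves by 0.3 kcal/mol on the way from the gas phase into a conductor-like polarizable continuum model of acetonitrile, at B3LYP-D3(BJ)/def2-SVP, in electronic energy: the two values count as about the same. With the second model of that solvent, the barrier, counted from the separated molecules, moves by 1.0 kcal/mol on the way from the gas phase into the SMD (solvation model based on density) continuum model of acetonitrile, at B3LYP-D3(BJ)/def2-SVP, in electronic energy: the two values count as about the same. Turning to the other solvent, the barrier, counted from the separated molecules, moves by 0.3 kcal/mol on the way from the gas phase into a conductor-like polarizable continuum model of toluene, at B3LYP-D3(BJ)/def2-SVP, in electronic energy: the two values count as about the same. With its second model, the barrier, counted from the separated molecules, rises by 1.2 kcal/mol on the way from the gas phase into the SMD (solvation model based on density) continuum model of toluene, at B3LYP-D3(BJ)/def2-SVP, in electronic energy.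

Where does the step lead? It ends at `CO[C@:5]12[CH:2]=[CH:8][C@H:3](C1)[C@H:6](c1ncco1)[O:9]2`, where C5 and C3 stay in their five-membered ring, now bridged through O9 and C6. The step has a reaction energy of -6.1 kcal/mol at B3LYP-D3(BJ)/def2-SVP in the gas phase, in electronic energy, between the minima at the two ends of the path. The path has a reaction energy of -13.9 kcal/mol at ωB97M-V/def2-TZVP//B3LYP-D3(BJ)/def2-SVP in the gas phase, in electronic energy, between the minima at the two ends of the path.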